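Let me start at the reactant end, with every bond still as drawn. Here is the step: `CC(C)(F)[CH:8]=[O+:2][BH3-:1]>>CC(C)(F)[CH2:8][O:2][BH2:1]`. As drawn, from left to right, this step is a hydride shift from boron to carbon in the Lewis adduct of a borane and a carbonyl compound.

I read the left side atom by atom. B1 carries three hydrogens, and H1 is one of them. B1 is also bonded to O2. O2 is double-bonded to C8. O2 has a formal plus charge and B1 a formal minus charge. C8 carries one hydrogen of its own. Its other neighbour is a carbon with a fluorine and two methyl groups. That is the left side.

Now the right side. C8 holds the former H1 beside its own hydrogen, and all its bonds are single. B1 holds two hydrogens and stays bonded to O2. The formal charges are gone. That fixes the drawn changes. H1-C8 forms. B1-H1 breaks. C8-O2 drops to a single bond. The fluorine stays on the carbon next to C8, and that carbon takes no part in the drawn changes. Its methyl groups look the same on both sides. H1 goes from one neighbour of O2 to the other.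

I fix my terms now. For all that comes, energies are given in electronic energy at B3LYP-D3(BJ)/def2-SVP in the gas phase, unless something else is named, and a barrier is counted from the minimum at the reactant end of the path. Likewise, the bond orders are of Wiberg's kind, in the IAO basis and the charges are IAO charges. The path has a single stage.

I follow the path from this end. I watch the gap between H1 and C8, and I watch B1-H1. 1% into the stretch of the path in which the bonds change, the electronic energy at B3LYP-D3(BJ)/def2-SVP in the gas phase stands at 14.1 kcal/mol above the minimum at the reactant end of the path; H1-C8 is 2.18 Å long (bond order 0.04), B1-H1 is 1.23 Å long (0.92).

I stay on H1. Where does the transition state lie? The transition state lies at 10% of the stretch of the path in which the bonds change.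

How high does the transition state stand? The climb comes out as a barrier in electronic energy above the minimum at the reactant end of the path at B3LYP-D3(BJ)/def2-SVP in the gas phase that comes to 14.3 kcal/mol. Next to it stands a barrier in electronic energy above the minimum at the reactant end of the path at ωB97M-V/def2-TZVP//B3LYP-D3(BJ)/def2-SVP in the gas phase that comes to 12.9 kcal/mol.

How far have H1-C8 and B1-H1 come in bond order at the transition state? The two forming and breaking bonds have made 9% of their change in bond order at the transition state, on average: by that measure (under 40% early, over 60% late) it is early; where it lies on the way, in per cent of the stretch, is another measure.

I commit to that and move on along the path. I look again at H1, now between C8 and B1. 48% into the stretch of the path in which the bonds change, the electronic energy at B3LYP-D3(BJ)/def2-SVP in the gas phase stands at 1.2 kcal/mol above the minimum at the reactant end of the path; H1-C8 is 1.41 Å long (bond order 0.48), B1-H1 is 1.40 Å long (0.41).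

The point at 48% of that stretch is not the path's end: its energy stands 42.6 kcal/mol above the minimum at the product end of the path. The step carries a reaction energy in electronic energy between the minima at the two ends of the path at B3LYP-D3(BJ)/def2-SVP in the gas phase that comes to -41.4 kcal/mol.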